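How far along its path does the saddle point of this step lie, and where does that place it among steps of its kind?

Good question, and we can take it slowly, starting from the drawing and the groups it puts on the reacting atoms: `CC(C)(C)[C@@:2]1(C(F)(F)F)[CH2:1][C:9](=O)[O:7]1>>CC(C)(C)[C:2](C(F)(F)F)=[CH2:1].O=[C:9]=[O:7]`. C2 bears a tert-butyl group and a trifluoromethyl group, and its two remaining bonds go to C1 and O7. C1 is a methylene carbon: it carries two hydrogens and no other group, and its neighbours are C2 and C9. C9 is a carbonyl carbon, with its exocyclic oxygen drawn on a double bond, and it carries no hydrogen. O7 is the ring oxygen, joined to C2 and to C9. The step drawn here, read from left to right, is a loss of carbon dioxide from a beta-lactone ([2+2] cycloreversion to an alkene).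

Now walk through the change at your own pace. The reactant holds one ring of four members, three carbons and one oxygen. Go round it and you pass C2, C1, C9 and O7, then return to C2. Two bonds break: C1-C9 and C2-O7. These two share no atom, so the ring comes apart into two pieces. The other two ring bonds stay, each with a new role. C1-C2 rises to a double bond, and that gives the alkene `[CH2:1]=[C:2](C(C)(C)C)C(F)(F)F`, with C1 as its methylene end. The tert-butyl and trifluoromethyl groups stay on C2 as drawn, and the two hydrogens stay on C1. O7-C9 rises to a double bond as well, and C9 leaves with O7 and its carbonyl oxygen as carbon dioxide, `O=[C:9]=[O:7]`. So each product takes one of the two remaining ring bonds with it. The two breaking bonds, C1-C9 and C2-O7, are the ones to keep your eye on as we follow the path from the saddle point to its two ends.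

At B3LYP-D3(BJ)/def2-SVP in the gas phase: electronic energies, counted from the minimum at the reactant end of the path; a bond's progress is the share made of its change in Wiberg bond order between the path's two ends. The barrier comes to 39.0 kcal/mol, the reaction energy to -14.1 kcal/mol. The saddle point in numbers: C1-C9 1.80 Å (bond order 0.54) and C2-O7 2.15 Å (bond order 0.19). The 142 steps of its class, computed alike, have a median of 59% for how far the two breaking bonds have come at the saddle point, and eight of ten lie between 57% and 60%; here it is 61% on the mean: this step lies at the upper edge of that span, within a point of its end. Of these steps the half with a reaction energy of -14.7 kcal/mol or under has its saddle points at a median of 59%, the other half at 59%: within a point of each other: in this class the two halves do not part; this step is of the less downhill half. The 87 classes computed alike, cut in three by their median reaction energies: in the most downhill third (-107.9 kcal/mol to -31.5 kcal/mol) the classes' saddle points lie at a median of 27%, in the middle third at 39%, in the third at the uphill end (-9.5 kcal/mol to +39.7 kcal/mol) at 51%; this step's class, at -14.7 kcal/mol, is of the middle third; for related steps textbooks know this direction, the more downhill the earlier the saddle point, as the Hammond postulate. In 0 of every 100 steps of this step's class the bond that stands in C1-C9's place is further along at the saddle point than the one in C2-O7's, in 98 the other way round; in 2 the two are level or no call can be made; in this step C2-O7 is the further along. Eight of ten or more of the steps of this step's class keep within 2 points of its median; allow for as much on a next step of the class.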